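From a drawing I take only who is bonded to whom; everything beyond that has to be asked for. Take the first structure as drawn, `[H]/N=C/C(C)CCN`, and with labels on the atoms that matter, `[H]/[N:2]=[CH:10]/[CH:7]([CH3:4])[CH2:1][CH2:8]N`. An imine nitrogen, N2, is double-bonded to C10. C10 is bonded to C7, which bears a methyl group, C4, and the methylene carbon C1. C1 is bonded to C8, a methylene carbon that carries an amino group and, among its hydrogens, H8. Count round from N2: C10, C7, C1, C8, H8. That is a string of six atoms, with a nitrogen at one tip and a hydrogen at the other. What does the opening step change in it? Between the two sides of the calculation, in step 1 N2-H8 forms and H8-C8 and C7-C1 break.

At the saddle point the reacting atoms form a ring of six atoms. What is a bond order to mean here? In what comes next, the charges are IAO charges and the bond orders are of Wiberg's kind, in the IAO basis, at B3LYP-D3(BJ)/def2-SVP on the data set's geometries. How much of the new bond to nitrogen is present in that one picture, and how much of the old bond to carbon remains? The computed saddle point has N2-H8 with a bond order of 0.56 at the saddle point of step 1 and H8-C8 with a bond order of 0.35. And the carbon-carbon bond that breaks? It appears as C7-C1 with a bond order of 0.50. Where do the atoms stand? The distances are 1.21 Å for N2-H8 and 1.49 Å for H8-C8 and 2.06 Å for C7-C1. Three bonds of the ring are kept on both sides. What are they at the saddle point? The bond orders show C8-C1 with a bond order of 1.36, C10-C7 with a bond order of 1.38 and N2-C10 with a bond order of 1.42.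

Now the product side, two molecules: `C/C=C\N` and `C=CN`, with labels `[CH3:4]/[CH:7]=[CH:10]\[NH2:2]` and `N[CH:8]=[CH2:1]`. In the one, N2 is an amino nitrogen that bears the former H8, C10 and C7 share a double bond, and the methyl carbon C4 is bonded to C7. In the other, C8 and C1 share a double bond and C8 keeps its amino group. Between the reactant and these products, as drawn, C10-C7 rises to a double bond, C8-C1 rises to a double bond, and N2-C10 drops to a single bond. One molecule has become two, and each has an amino group on a carbon-carbon double bond.

What is a label worth once it is carried from one entry into the next? Labels run through the whole chain; which of several like atoms carries a label into the next step is our convention and no finding.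

The second step takes these two molecules as its reactants. What lies at hand in them? In `[CH3:4]/[CH:7]=[CH:10]\[NH2:2]` the methyl carbon C4 bears H4 and is bonded to C7, which is double-bonded to C10. In `N[CH:8]=[CH2:1]` C1 is the methylene carbon of the double bond to C8. Count H4, C4, C7, C10, C8, C1. Those are six atoms, and in the calculation in step 2 H4-C1 and C10-C8 form and C4-H4 breaks. At this saddle point too the reacting atoms form a ring of six atoms.

Two bonds form here, one to hydrogen and one between carbons. How much of each is there at the saddle point? The optimised structure has H4-C1 with a bond order of 0.61 at the saddle point of step 2 and C10-C8 with a bond order of 0.23. What remains of the bond that breaks? That bond appears as C4-H4 with a bond order of 0.31. The distances to set beside them are 1.26 Å for H4-C1 and 2.65 Å for C10-C8 and 1.60 Å for C4-H4. The three bonds of the ring that are kept stand as C4-C7 with a bond order of 1.36, C10-C7 with a bond order of 1.50 and C8-C1 with a bond order of 1.30.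

The product is `C=CC(N)C(C)N`, with labels `N[CH:8]([CH:10]([NH2:2])[CH:7]=[CH2:4])[CH3:1]`. C10 is bonded to C8, and each of them bears an amino group. C1, with the former H4, is a methyl group on C8. C7 and C4 make up a vinyl group on C10. Between this step's two sides, as drawn, C4-C7 rises to a double bond, C10-C7 drops to a single bond and C8-C1 drops to a single bond. Two molecules have become one. What differs between the two outer structures of the chain? From the first structure to the last, by the labels: N2-H8, H4-C1 and C10-C8 are there at the end and were not at the start; H8-C8, C7-C1 and C4-H4 were there at the start and are not at the end.

Now the heights. From where does a barrier count, what kind of energy is meant, and whose numbers are these? Does each saddle point truly belong to the two sides drawn beside it? A barrier counts from the side before its step, each molecule optimised on its own; all energies are electronic energies, without zero-point or thermal corrections, at B3LYP-D3/TZVP in the gas phase. The RGD1 data set reports no path followed from any of these saddle points at a DFT level: it tied each to its reaction by a trained classifier; the energies, at B3LYP-D3/TZVP, are the set's; the bond orders and charges, at B3LYP-D3(BJ)/def2-SVP on its geometries, are ours. And what does laying two entries side by side entitle a reader to say? The numbers do not say that a molecule would take this road: the data set holds each step as an entry of its own, and the joining is ours: one entry's product side is the next entry's reactant side, and its energies in the two entries agree within 0.05 kcal/mol. In kcal/mol, with the starting molecule at zero: step 1 climbs 53.1 to 53.1 and ends at 16.4; step 2 climbs 36.4 to 52.8 and ends at 4.6.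

How is one of these heights made? The products of step 1 lie 16.4 kcal/mol above the starting molecule; step 2's barrier is 36.4 kcal/mol; so its saddle point lies 52.8 kcal/mol above the starting molecule. Which point stands above all others? The highest point of this chain is the saddle point of step 1, 53.1 kcal/mol above the starting molecule. And from any point to any later saddle point? The largest rise from a point of this chain to a later saddle point is 53.1 kcal/mol, from the starting molecule to the saddle point of step 1. Where does the last structure lie? This chain ends 4.6 kcal/mol above the starting molecule. Can one step be singled out? On that, step 1's barrier, 53.1 kcal/mol, is the largest, but the largest rise to step 2's saddle point lies within 3.0 kcal/mol of it: no step of this chain is called the slowest.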